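`C/C=[C:6](/O)[CH:4](N)[C-:9]=[NH2+:8]`

Ring first: at the saddle point the reacting atoms C6, C4 and C9 make a ring of three atoms. That ring belongs to the saddle point alone. It is worth drawing out what it does to the skeleton.

The reactant is `C/C=[C:6](/O)[CH:4](N)[C-:9]=[NH2+:8]`. C6 is the alkene carbon that carries the hydroxyl group, and it is bonded to C4. C4 carries an amino group and one hydrogen, and its other neighbour is C9. C9 is drawn with a negative formal charge and a double bond to N8, which is drawn with the positive charge.

The product is `C/C=[C:6](O)\[C:9]([NH2:8])=[CH:4]/N`. Here C6 sits on C9, and the formal charges are gone. So the enol carbon has moved from one carbon to the neighbouring one. C6-C9 forms. C6-C4 breaks. C9-N8 drops to a single bond, leaving N8 as a plain amino group. C9-C4 rises to a double bond. Whole step for reference: `C/C=[C:6](/O)[CH:4](N)[C-:9]=[NH2+:8]>>C/C=[C:6](O)\[C:9]([NH2:8])=[CH:4]/N`.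

Bookkeeping on the geometries: the saddle point and the two minima next to it were optimised at B3LYP-D3(BJ)/def2-SVP in the gas phase. The two other levels are single points on those structures.

Questions to carry forward. How high is the climb to the three-membered arrangement? How many kcal/mol does that number move when the level changes while the structures stay put? What does the reaction energy do across the same levels?

Convention for everything below: energies are given in electronic energy at B3LYP-D3(BJ)/def2-SVP in the gas phase, unless something else is named, and a barrier is counted from the minimum at the reactant end of the path.

Barrier across the levels: on the geometries optimised at B3LYP-D3(BJ)/def2-SVP, the saddle point's and those of the minima on both sides, the barrier in electronic energy above the minimum at the reactant end of the path in the gas phase comes to 21.5 kcal/mol at B3LYP-D3(BJ)/def2-SVP, 22.5 kcal/mol at M06-2X/def2-TZVP and 25.7 kcal/mol at ωB97M-V/def2-TZVP.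

Shift for the last level in that series: set against B3LYP-D3(BJ)/def2-SVP, ωB97M-V/def2-TZVP//B3LYP-D3(BJ)/def2-SVP raises the barrier, counted from the minimum at the reactant end of the path, by 4.2 kcal/mol, both in electronic energy in the gas phase.

Now the other end of the path, from charge-separated reactant to neutral diene-type product. At the geometry's own level the calculation gives a -35.0 kcal/mol reaction energy in electronic energy between the minima at the two ends of the path at B3LYP-D3(BJ)/def2-SVP in the gas phase. The next level in the series gives a -33.9 kcal/mol reaction energy in electronic energy between the minima at the two ends of the path at M06-2X/def2-TZVP//B3LYP-D3(BJ)/def2-SVP in the gas phase. The third level gives a -30.8 kcal/mol reaction energy in electronic energy between the minima at the two ends of the path at ωB97M-V/def2-TZVP//B3LYP-D3(BJ)/def2-SVP in the gas phase.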